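Drawn with its labels, the reaction is `C=C[C:4]#[N+:6][O-:5].C/[CH:2]=[N:1]/c1ccc(F)cc1>>C=C[C:4]1=[N:6][O:5][C@H:2](C)[N:1]1c1ccc(F)cc1`, and the bonds to make are C4-N1 and O5-C2. N1-C2 drops to a single bond, and C4-N6 is drawn triple on one side and double on the other. The drawn product holds a ring of five atoms.

That is the vinyl member, where `C=C[C:4]#[N+:6][O-:5]` meets `C/C=N/c1ccc(F)cc1`. Its counterpart carries hydrogen in place of the vinyl group: `[CH:4]#[N+:6][O-:5]` meets the same partner. The varied group sits directly on C4. C4 is an atom that gains a bond. What has to be known before anything is claimed? How high is each barrier? Has the new bond at C4 come as far in one member as in the other? What charge does C4 carry at the transition state? Where does each step end?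

The height of the barrier comes before the rest. Energies are given in electronic energy at ωB97M-V/def2-TZVP//B3LYP-D3(BJ)/def2-SVP in the gas phase and a barrier is counted from the separated molecules, unless something else is named. For this pair, from the hydrogen member to the vinyl member the barrier in electronic energy above the separated molecules at ωB97M-V/def2-TZVP//B3LYP-D3(BJ)/def2-SVP in the gas phase goes down by 3.8 kcal/mol, from 11.6 kcal/mol to 7.8 kcal/mol.

A gap in barriers leaves the transition states themselves still to be examined, and for that a scale has to be fixed. For what comes next, bond orders are Wiberg bond orders in the IAO basis and charges are IAO charges, at B3LYP-D3(BJ)/def2-SVP. How far along its path does each structure stand? In the calculation, the transition state is early in both members.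

The group stands on C4. The bond to ask about next is C4-N1, and then O5-C2. Do these bonds, or the charges on O5, N1 and C2, part company between the members? The optimised structures answer: the two members are about the same in the share of its change in bond order that C4-N1 has made, the share of its change in bond order that O5-C2 has made, the charge on O5, the charge on N1 and the charge on C2, all at the transition state.

Next comes the atom that carries the group. What charge sits on C4 itself? Here, the charge on C4 at the transition state of the vinyl member, 0.09 e, is more positive than that at the transition state of the hydrogen member, -0.09 e.

A careful reader also asks whether the two steps end in different places. As for the end points, the reaction energy in electronic energy between the separate, relaxed molecules of the two sides at ωB97M-V/def2-TZVP//B3LYP-D3(BJ)/def2-SVP in the gas phase for the hydrogen member, -43.6 kcal/mol, and that for the vinyl member, -44.3 kcal/mol, are about the same.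

One check remains: does the gap in barriers depend on the method used for the energies? At the level of the geometries, the barrier in electronic energy above the separated molecules at B3LYP-D3(BJ)/def2-SVP in the gas phase for the vinyl member, 3.8 kcal/mol, is lower than that for the hydrogen member, 8.0 kcal/mol.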